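The forecaster's first thought on seeing `COC[C@H]([N:1](CCC[CH2:4][Br:5])Cc1ccc(cc1)F)COc1c2c(cncc2)ccc1>>c1(ccc(F)cc1)C[N+:1]1([C@H](COc2c3c(cncc3)ccc2)COC)[CH2:4]CCC1.[Br-:5]` was that a neutral molecule would have to become a separated pair of charges. The drawing shows a displacement of bromide by an amine of the same chain, which closes a ring. In the drawn product N1 bears a formal positive charge and four bonds to carbon, and bromide stands apart as the anion.

The forecaster reasoned that nothing around the molecule would stabilise the developing charges. It judged this to be the main item in the barrier and the main reason for a late transition state. Several features were thought to lower the cost. It expected a fairly electron-rich nitrogen and a primary carbon at C4 to help the attack. The forecaster judged that a five-membered closure would tolerate a bent line of attack. Against this, it expected the branched carbon and the fluorobenzyl group on nitrogen to add some cost as that atom became tetrahedral. It also expected the departing bromide to gain some electrostatic help from nearby polarised hydrogens and from the aromatic rings. These items were weighed into one estimate of the barrier, and the forecaster concluded that the charge penalty would remain the main term. For the geometry, a late transition state should mean a C4-Br5 bond stretched well beyond its normal length. The forecaster pictured N1-C4 as fairly short at that point, though clearly longer than a finished ammonium bond.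

The energies and geometries come from OrbMol v2, a neural network potential. Counting starts at the path's first minimum, with gas-phase electronic energy, if nothing else is said. Bond orders are Wiberg's, by GFN2-xTB.

The height of the step is the first question. The computation finds a barrier that comes to 28.3 kcal/mol; the blind forecast of 23.0 kcal/mol for the barrier came out 5.3 kcal/mol too low. The two minima differ by a reaction energy that comes to 1.5 kcal/mol from start to end of the path, the products staying together as an ion pair. The path was followed from a single initial conformer.

The bromine side comes next, and C4-Br5 is the bond that breaks. The reactant has C4-Br5 at 1.95 Å at the reactant end. The saddle point carries a bond order of 0.51 for C4-Br5 at the transition state. Its geometry has C4-Br5 of length 2.55 Å in the transition structure. The forecast of 2.60 Å for C4-Br5 ended up 0.05 Å too long.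

N1-C4 is the new bond, the one that closes the ring. The product has N1-C4 of length 1.53 Å at the product end of the path. The saddle point carries a bond order of 0.37 for N1-C4 in the transition state. The optimised structure there has N1-C4 at 1.99 Å at the transition state. The guess of 2.05 Å for N1-C4 came out 0.06 Å too long. The potential aims to copy ωB97M-V in def2-TZVPD. The reaction energy is uphill only because nothing solvates the ions in the gas phase: in a polar solvent such a ring closure runs downhill, to the ammonium salt.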